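Which way round does diazomethane add to the double bond of this ring, and what does the calculation say about each way?

Let us begin with what the drawing alone tells us. The three-atom partner is `[CH2:2]=[N+:1]=[N-:4]`: C2 is a methylene end, N1 is the central atom with the formal plus charge, and N4 is the terminal nitrogen with the formal minus charge. The other partner is `COC(=O)O[C:8]1=[CH:6]CCCC1`, a six-membered ring with one double bond, between C6 and C8. Now look at what sits on those two carbons. C8 carries an oxygen, and that oxygen belongs to the methoxycarbonyloxy group; C8 is also joined to a ring methylene. C6 carries a hydrogen and a ring methylene. The two ends of the double bond differ, and so do the two ends of the partner, one a carbon and one a nitrogen. Two alignments are possible, and those are the two paths you are asking about.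

One of them is drawn as `[CH2:2]=[N+:1]=[N-:4].COC(=O)O[C:8]1=[CH:6]CCCC1>>COC(=O)O[C@@:8]12CCCC[C@@H:6]1[CH2:2][N:1]=[N:4]2`. Here C2-C6 forms and N4-C8 forms, and the nitrogen lands on the oxygen-bearing carbon: this is the methoxycarbonyloxy-bearing carbon at nitrogen path. The rival is drawn as `[CH2:2]=[N+:1]=[N-:4].COC(=O)O[C:8]1=[CH:6]CCCC1>>COC(=O)O[C@:8]12CCCC[C@H:6]1[N:4]=[N:1][CH2:2]2`. There C2-C8 forms and N4-C6 forms: this is the methoxycarbonyloxy-bearing carbon at carbon path. On each path two new bonds form, and a five-membered ring closes onto the six-membered one, sharing C6 and C8. C2-N1 and C6-C8 each drop to a single bond on both paths.

What would one expect from the structures alone? The forecaster reasoned that C2 was the electron-rich end of the partner and N4 the poorer one. The forecaster reasoned that the oxygen on C8 would place the larger orbital coefficient of the alkene on C6, and that C2 should therefore bond to C6. The forecaster judged that the slim N4 would suit C8 better than the methylene end, and that C6 would take C2 easily. The forecaster expected that both arguments would point the same way, and that the methoxycarbonyloxy-bearing carbon at nitrogen path would have the lower barrier.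

The setting, unless another is named: electronic energy, ωB97M-V/def2-TZVP//B3LYP-D3(BJ)/def2-SVP, the gas phase, with a barrier measured from the separated molecules. The blind forecast that the methoxycarbonyloxy-bearing carbon at nitrogen path would have the lower barrier does not hold: the barrier in electronic energy above the separated molecules at ωB97M-V/def2-TZVP//B3LYP-D3(BJ)/def2-SVP in the gas phase on the methoxycarbonyloxy-bearing carbon at carbon path, 20.0 kcal/mol, and that on the methoxycarbonyloxy-bearing carbon at nitrogen path, 19.7 kcal/mol, are about the same.

Now let us walk to each saddle point, keeping the two new bonds of each path in view. By bond order is meant the Wiberg bond order in the IAO basis, by charge the IAO charge, at B3LYP-D3(BJ)/def2-SVP. At the transition state the reacting atoms form a ring of five atoms on both paths. On the way to that ring, the optimised structure has 2.21 Å for C2-C6 and 2.29 Å for N4-C8 at the transition state of the methoxycarbonyloxy-bearing carbon at nitrogen path. The rival alignment has 2.18 Å for C2-C8 and 2.31 Å for N4-C6 at the transition state of the methoxycarbonyloxy-bearing carbon at carbon path. The transition state is early in both paths.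

Put the two saddle points side by side on the energy scale. The barrier in electronic energy above the separated molecules at ωB97M-V/def2-TZVP//B3LYP-D3(BJ)/def2-SVP in the gas phase of the methoxycarbonyloxy-bearing carbon at nitrogen path and that of the methoxycarbonyloxy-bearing carbon at carbon path lie 0.3 kcal/mol apart, which counts as about the same. The methoxycarbonyloxy-bearing carbon at nitrogen path and the methoxycarbonyloxy-bearing carbon at carbon path lie too close to name a winner.

Next come the two products, in each of which the new ring shares C6 and C8 with the old one. The reaction energy in electronic energy between the separate, relaxed molecules of the two sides at ωB97M-V/def2-TZVP//B3LYP-D3(BJ)/def2-SVP in the gas phase on the methoxycarbonyloxy-bearing carbon at carbon path, -38.7 kcal/mol, and that on the methoxycarbonyloxy-bearing carbon at nitrogen path, -38.4 kcal/mol, are about the same.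

You may also ask how the charge is spread over the reacting atoms at the two saddle points. For the methylene end, the charge on C2 at the transition state of the methoxycarbonyloxy-bearing carbon at carbon path, -0.28 e, and that at the transition state of the methoxycarbonyloxy-bearing carbon at nitrogen path, -0.26 e, are about the same. For the terminal nitrogen, the charge on N4 at the transition state of the methoxycarbonyloxy-bearing carbon at carbon path, -0.10 e, is more positive than that at the transition state of the methoxycarbonyloxy-bearing carbon at nitrogen path, -0.13 e. Then come the two ring carbons: the calculation shows a charge of 0.17 e on C8 at the transition state of the methoxycarbonyloxy-bearing carbon at carbon path and a charge of -0.18 e on C6. The other path has a charge of 0.15 e on C8 at the transition state of the methoxycarbonyloxy-bearing carbon at nitrogen path and a charge of -0.18 e on C6.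

One further pair of barriers remains: the barrier in electronic energy above the separated molecules at B3LYP-D3(BJ)/def2-SVP in the gas phase on the methoxycarbonyloxy-bearing carbon at carbon path, 16.4 kcal/mol, is higher than that on the methoxycarbonyloxy-bearing carbon at nitrogen path, 15.2 kcal/mol.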